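The step as drawn is `CC(=O)O/[CH:8]=[CH:5]/[CH:9]=[CH:2]/C.c1coc([CH:1]=[O:7])n1>>CC(=O)O[C@@H:8]1[CH:5]=[CH:9][C@H:2](C)[C@@H:1](c2ncco2)[O:7]1`. An acetoxy group sits on C8, one terminal carbon of the diene, and a methyl group sits on C2, the carbon at its other end. C1 is the aldehyde carbon: it is double-bonded to O7 and carries an oxazole ring through the ring carbon between oxygen and nitrogen.

The step drawn here, read from left to right, is a hetero-Diels-Alder reaction of a diene with a heterodienophile.

Which bonds change? C2-C1 forms and C8-O7 forms, and these two new bonds close a product ring of six atoms with O7 as its one oxygen. C9-C5 rises to a double bond. C2-C9, C5-C8 and C1-O7 each drop to a single bond.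

Where does the calculation stand? The saddle point and the minima on both sides were optimised at B3LYP-D3(BJ)/def2-SVP, and every other level here is a single point on those geometries. At this saddle point the reacting atoms form a ring of six atoms, and the transition state is exo. How far does the barrier for this one saddle point differ from level to level? And the reaction energy?

Unless something else is named, an energy here is an electronic energy at B3LYP-D3(BJ)/def2-SVP in the gas phase and a barrier is counted from the separated molecules.

What does going to B3LYP/6-31G(d) do to the barrier? In electronic energy in the gas phase, the change from B3LYP-D3(BJ)/def2-SVP to B3LYP/6-31G(d)//B3LYP-D3(BJ)/def2-SVP raises the barrier, counted from the separated molecules, by 10.2 kcal/mol.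

What part does the dispersion term play on its own? At B3LYP-D3(BJ)/def2-SVP, in electronic energy, the D3(BJ) dispersion term lowers the barrier, counted from the separated molecules, by 10.1 kcal/mol.

What does a change of basis set alone do, going to B3LYP-D3(BJ)/def2-TZVP? In electronic energy in the gas phase, the change from B3LYP-D3(BJ)/def2-SVP to B3LYP-D3(BJ)/def2-TZVP//B3LYP-D3(BJ)/def2-SVP raises the barrier, counted from the separated molecules, by 4.6 kcal/mol.

The remaining level is ωB97X-D/def2-TZVP, with another name in front of the basis set. What does going there do? In electronic energy in the gas phase, the change from B3LYP-D3(BJ)/def2-SVP to ωB97X-D/def2-TZVP//B3LYP-D3(BJ)/def2-SVP raises the barrier, counted from the separated molecules, by 7.4 kcal/mol.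

How high, then, is the barrier at each level? On the geometries optimised at B3LYP-D3(BJ)/def2-SVP, the saddle point's and those of the minima on both sides, the barrier in electronic energy above the separated molecules in the gas phase comes to 13.7 kcal/mol at B3LYP-D3(BJ)/def2-SVP, 23.9 kcal/mol at B3LYP/6-31G(d), 23.8 kcal/mol at B3LYP/def2-SVP, 18.3 kcal/mol at B3LYP-D3(BJ)/def2-TZVP and 21.1 kcal/mol at ωB97X-D/def2-TZVP.

What lies between the two sides of the step? The calculation gives it a -28.1 kcal/mol reaction energy in electronic energy between the separate, relaxed molecules of the two sides at B3LYP-D3(BJ)/def2-SVP in the gas phase. Beside that stand a -19.4 kcal/mol reaction energy in electronic energy between the separate, relaxed molecules of the two sides at B3LYP/6-31G(d)//B3LYP-D3(BJ)/def2-SVP in the gas phase and a -19.7 kcal/mol reaction energy in electronic energy between the separate, relaxed molecules of the two sides at B3LYP/def2-SVP//B3LYP-D3(BJ)/def2-SVP in the gas phase. The remaining two levels carry a -21.4 kcal/mol reaction energy in electronic energy between the separate, relaxed molecules of the two sides at B3LYP-D3(BJ)/def2-TZVP//B3LYP-D3(BJ)/def2-SVP in the gas phase and a -28.7 kcal/mol reaction energy in electronic energy between the separate, relaxed molecules of the two sides at ωB97X-D/def2-TZVP//B3LYP-D3(BJ)/def2-SVP in the gas phase.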